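`Fc1ccc([C:7]#[N+:9][O-:1])cc1.C[C:4]1=[CH:5]C1`

Two bonds have to be made: C7-C5 forms and O1-C4 forms. Nothing breaks outright as drawn. I start there and write the rest around it.

The partners first. One is `Fc1ccc([C:7]#[N+:9][O-:1])cc1`. Its reacting end is a chain of three atoms: C7, then N9 with a formal positive charge, then O1 with a formal negative charge. C7 also carries the fluorophenyl ring. The other partner is `C[C:4]1=[CH:5]C1`, a ring of three carbons holding a double bond. C4 carries the methyl group. C5 carries a hydrogen.

Now the product, `C[C@@:4]12C[C@@H:5]1[C:7](c1ccc(F)cc1)=[N:9][O:1]2`. C7 is tied to C5. O1 is tied to C4. So O1, N9, C7, C5 and C4 close into a new ring of five, and it shares the C5-C4 edge with the small carbocycle. That gives a fused bicycle.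

What else has to shift? C7-N9 is drawn triple at the start and double at the end. C5-C4 drops to a single bond. The formal charges on N9 and O1 are gone in the product. The reacting atoms form a ring of five atoms at the transition state.

My questions, then. Where on the path does the transition state lie? How high is it? How far has each of the two new bonds come at that place? And is there one stage or are there several?

I need conventions in place. On bond orders: bond orders are Wiberg bond orders in the IAO basis. On energies: unless something else is named, an energy here is an electronic energy at B3LYP-D3(BJ)/def2-SVP in the gas phase, and a barrier is counted from the complex of the two partners.

The shape of the path is the quickest thing to settle, and the path has a single stage. There is no intermediate for me to draw.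

I walk from the reactant end. The thing to watch is the pair of gaps, from C7 to C5 and from O1 to C4, with the energy alongside. I stop at the top of the profile, and at 23% of the stretch of the path in which the bonds change the electronic energy at B3LYP-D3(BJ)/def2-SVP in the gas phase is 12.1 kcal/mol above the complex of the two partners, with C7-C5 at 2.28 Å (bond order 0.23), O1-C4 at 2.46 Å (0.15). That place is the saddle point itself: the transition state comes at 23% of the stretch of the path in which the bonds change. As for its character, judged by how far the bond changes have come, the transition state is early.

How high, stated as a barrier? For the path's own level the calculation gives a barrier in electronic energy above the complex of the two partners at B3LYP-D3(BJ)/def2-SVP in the gas phase that comes to 12.1 kcal/mol. A single-point energy on the same geometry yields a barrier in electronic energy above the complex of the two partners at ωB97M-V/def2-TZVP//B3LYP-D3(BJ)/def2-SVP in the gas phase that comes to 14.5 kcal/mol.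

I move on past the top. How do the two new bonds pace themselves? For the carbon-carbon bond, C7-C5 reaches half of its change at 39% of the stretch of the path in which the bonds change. For the oxygen-carbon bond, O1-C4 reaches half of its change at 53% of that stretch.

One more stop, close to those marks. I look again at the same two distances, their bond orders and the energy, and the computed path shows that at 52% of the stretch of the path in which the bonds change the electronic energy at B3LYP-D3(BJ)/def2-SVP in the gas phase is 3.2 kcal/mol below the complex of the two partners, with C7-C5 at 1.88 Å (bond order 0.72), O1-C4 at 2.18 Å (0.46).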